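The question is what "the barrier" means for the step `COc1ccccc1[C:1](C)(C)[C:9](=[O:7])[N-:2][Cl:6]>>COc1ccccc1[C:1](C)(C)[N:2]=[C:9]=[O:7].[Cl-:6]`, and which numbers may be quoted for it.

Three bonds are at stake: C1-N2 forms, C1-C9 breaks and N2-Cl6 breaks. C9-N2 gains double-bond character. In the reactant, C9 is bonded to C1, O7 and N2, and N2 carries the negative charge and Cl6. Besides C9, C1 holds two methyl groups and a benzene ring with a methoxy group on the neighbouring ring position. These three substituents stay on C1 as it passes from C9 to N2. In the product, N2 stands between C1 and C9, C9 has double bonds to N2 and O7, and the negative charge sits on the free Cl6. The step drawn here, read from left to right, is a Hofmann rearrangement of an N-haloamide anion to an isocyanate and a halide ion.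

What stays open is the energy. How high does the saddle point stand over the reactant? By how much does that height move from one kind of energy to the next? By how much does it move from one level of theory to the next? And where does the path end?

A convention comes first: here the level is ωB97M-V/def2-TZVP//B3LYP-D3(BJ)/ma-def2-SVP (with p functions on hydrogen) in a conductor-like polarizable continuum model of water, energies are told in electronic energy and a barrier is measured from the reactant at its lowest located minimum, save where something else is named; the geometries were optimised in that medium too. The step then has a barrier that comes to 22.4 kcal/mol above the reactant at its lowest located minimum, in electronic energy at ωB97M-V/def2-TZVP//B3LYP-D3(BJ)/ma-def2-SVP (with p functions on hydrogen) in a conductor-like polarizable continuum model of water. That figure is one correct answer among several for this saddle point. The structures stay untouched through the whole series that comes now; only the quantity read at them changes.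

Going through the kinds of energy in turn, one meets a barrier that comes to 20.6 kcal/mol above the reactant at its lowest located minimum, in electronic energy with zero-point energy at ωB97M-V/def2-TZVP//B3LYP-D3(BJ)/ma-def2-SVP (with p functions on hydrogen) in a conductor-like polarizable continuum model of water. The enthalpy of activation is the heat content of the saddle point minus that of the reactant, at constant pressure. The series continues with a barrier that comes to 20.9 kcal/mol above the reactant at its lowest located minimum, in enthalpy at ωB97M-V/def2-TZVP//B3LYP-D3(BJ)/ma-def2-SVP (with p functions on hydrogen) in a conductor-like polarizable continuum model of water. The next entry is a barrier that comes to 20.0 kcal/mol above the reactant at its lowest located minimum, in free energy (harmonic, 1 atm) at ωB97M-V/def2-TZVP//B3LYP-D3(BJ)/ma-def2-SVP (with p functions on hydrogen) in a conductor-like polarizable continuum model of water. The treatment of low modes is a further choice, and it leaves a barrier that comes to 20.2 kcal/mol above the reactant at its lowest located minimum, in free energy (low modes after Grimme, 1 atm) at ωB97M-V/def2-TZVP//B3LYP-D3(BJ)/ma-def2-SVP (with p functions on hydrogen) in a conductor-like polarizable continuum model of water. The standard state is the remaining choice, and the harmonic treatment then has a barrier that comes to 20.0 kcal/mol above the reactant at its lowest located minimum, in free energy (harmonic, 1 M) at ωB97M-V/def2-TZVP//B3LYP-D3(BJ)/ma-def2-SVP (with p functions on hydrogen) in a conductor-like polarizable continuum model of water. The low-mode treatment has a barrier that comes to 20.2 kcal/mol above the reactant at its lowest located minimum, in free energy (low modes after Grimme, 1 M) at ωB97M-V/def2-TZVP//B3LYP-D3(BJ)/ma-def2-SVP (with p functions on hydrogen) in a conductor-like polarizable continuum model of water.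

The next variation keeps the structures as they were and exchanges the functional and the basis set. On the geometries optimised at B3LYP-D3(BJ)/ma-def2-SVP (with p functions on hydrogen), the saddle point's and those of the minima on both sides, the barrier in electronic energy above the reactant at its lowest located minimum in a conductor-like polarizable continuum model of water comes to 13.4 kcal/mol at B3LYP-D3(BJ)/ma-def2-SVP (with p functions on hydrogen), 14.8 kcal/mol at B3LYP-D3(BJ)/def2-TZVP, 19.6 kcal/mol at PBE0-D3(BJ)/def2-TZVP, 21.3 kcal/mol at ωB97X-D/def2-TZVP and 22.4 kcal/mol at ωB97M-V/def2-TZVP.

The path ends at `COc1ccccc1C(C)(C)N=C=O` and `[Cl-]`. The step has a reaction energy that comes to -49.1 kcal/mol between the minima at the two ends of the path, in electronic energy at B3LYP-D3(BJ)/ma-def2-SVP (with p functions on hydrogen) in a conductor-like polarizable continuum model of water. It also has a reaction energy that comes to -42.0 kcal/mol between the minima at the two ends of the path, in electronic energy at ωB97M-V/def2-TZVP//B3LYP-D3(BJ)/ma-def2-SVP (with p functions on hydrogen) in a conductor-like polarizable continuum model of water.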